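In `C[CH:8]=[O:4].C=[C:5](C)[CH:9]=O>>C=[C:5](C)[C@@H:8](C)[O:4][CH:9]=O`, a methyl group and a hydrogen sit on the carbonyl carbon C8 of acetaldehyde, and a methyl group, a methylene end and the formyl carbon C9 sit on C5 of methacrolein. The class of this step gathers steps that start from two molecules, drawn from a public data set and recomputed alike, in each of which, as here, a carbon-carbon bond forms, a carbon-oxygen bond forms, a carbon-carbon bond breaks and a carbon-oxygen double bond becomes a single bond. Of a structure only the changing bonds, and which of them have an atom in common, decide on membership; 10 non-hydrogen atoms is the largest member's size. Acetaldehyde, `C[CH:8]=[O:4]`, offers its carbonyl group, with C8 doubly bonded to O4. Methacrolein, `C=[C:5](C)[CH:9]=O`, is an aldehyde whose formyl carbon C9 bears a hydrogen and a carbonyl oxygen and stands on the alkene carbon C5. The step pairs two adjacent atoms of one molecule, C8 and O4, with two adjacent atoms of the other, C5 and C9. The C5-C9 bond breaks, and the formyl group passes from C5 to O4, where C9-O4 is a new bond. C5-C8 forms, and C8-O4 drops to a single bond. At the saddle point C5, C8, O4 and C9 form a ring of four atoms. The product, `C=[C:5](C)[C@@H:8](C)[O:4][CH:9]=O`, is a formate ester: O4 now bears C8 and C9, and C5 bears C8 in the place of C9. Of the drawn molecules, the product alone has a stereocentre, at C8. Geometries from B3LYP-D3(BJ)/def2-SVP; on them electronic energies in the gas phase, barriers from the separated molecules. From B3LYP/def2-SVP to B3LYP-D3(BJ)/def2-SVP this step's barrier goes from 64.6 kcal/mol to 58.5 kcal/mol: by -6.1 kcal/mol. Over 73 steps of the class, computed alike, that change has a median of -5.4 kcal/mol; its middle eight tenths run from -7.3 kcal/mol to -4.3 kcal/mol: this step lies inside that span. What carries over to a next step computed alike is the barrier at B3LYP/def2-SVP plus the class's median, with an allowance of 1.9 kcal/mol, as an estimate of the barrier at B3LYP-D3(BJ)/def2-SVP: of the steps counted, eight of ten or more bear that out. This step's own barriers, 64.6 kcal/mol at B3LYP/def2-SVP and 58.5 kcal/mol at B3LYP-D3(BJ)/def2-SVP, differ by 6.1 kcal/mol; the sum with the median, 59.2 kcal/mol, is 0.7 kcal/mol off, within the allowance. This step is itself among the 73 steps counted.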